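`[H]/[N:1]=[C:5](\C)C[CH2:9][N:6](NC)[NH2:4]`

We start with what sits where. N1 carries one hydrogen and a double bond to C5, and C5 carries a methyl group. From C5 a methylene leads on to a second methylene, C9, and C9 is bonded to N6. N6 holds a chain of nitrogens: on one side a methylamino group, on the other N4, which carries H4 and one further hydrogen. Here is the reaction: `[H]/[N:1]=[C:5](\C)C[CH2:9][N:6](NC)[NH2:4]>>[H]/[N:4]=[N:6]\NC.C[C:5]1([NH2:1])C[CH2:9]1`.

Reading across, we see C5-C9 form and N1-H4 form, while C9-N6 and H4-N4 break, so two bonds form and two break. N6-N4 rises to a double bond and C5-N1 drops to a single bond. The carbon product holds a three-membered ring, with the methyl and amino groups on one ring carbon.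

From these structures the forecaster reasoned that the departure of H4 from N4 would be the trigger. It reasoned that N4 would then push into N6 and expel C9, while the arrival of H4 on N1 would prime C5 to accept C9. The forecaster expected H4-N4 to change before C5-C9, with the carbon-carbon bond closing at the very end. It expected two stages: a hydrogen shift with a loosening of C9-N6, then C9 swinging onto C5. The forecaster concluded that so tardy a ring closure would make the transition state late. The forecaster judged that the new bonds would repay the loss of C9-N6 and of the double bond at N1 in part before the saddle, and that the barrier would be the unpaid remainder.

Now we walk the path. Energies are given in electronic energy at B3LYP-D3(BJ)/def2-SVP in the gas phase, unless something else is named, and a barrier is counted from the minimum at the reactant end of the path. The bond orders are of Wiberg's kind, in the IAO basis.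

We begin with C9-N6 and H4-N4. At 25% of the stretch of the path in which the bonds change the electronic energy at B3LYP-D3(BJ)/def2-SVP in the gas phase is 38.2 kcal/mol above the minimum at the reactant end of the path, with C5-C9 at 2.41 Å (bond order 0.02), N1-H4 at 1.81 Å (0.10), C9-N6 at 2.08 Å (0.70), H4-N4 at 1.03 Å (0.81). The forecast that the departure of H4 would be the trigger does not hold: C9-N6 is already stretched while H4 still sits on N4.

Where does the transition state lie? The transition state lies at 60% of the stretch of the path in which the bonds change. The blind forecast that the transition state would be late does not hold: judged by how far the bond changes have come, the transition state is central.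

How high is that saddle? It comes with a barrier of 63.0 kcal/mol in electronic energy above the minimum at the reactant end of the path at B3LYP-D3(BJ)/def2-SVP in the gas phase. Beside it stands a barrier of 74.3 kcal/mol in electronic energy above the minimum at the reactant end of the path at ωB97M-V/def2-TZVP//B3LYP-D3(BJ)/def2-SVP in the gas phase. As for its height, the blind forecast of 40.0 kcal/mol for the barrier in electronic energy above the minimum at the reactant end of the path at B3LYP-D3(BJ)/def2-SVP in the gas phase came out 23.0 kcal/mol too low.

Do the bonds change together or one after the other? Along the path C9-N6 changes before C5-C9. In numbers, C9-N6 is half changed at 48% of the stretch of the path in which the bonds change, and C5-C9 is half changed at 72% of that stretch. The blind forecast that the path would run in two stages does not hold: along the path the bonds change in one stage. On the sequence, the forecast that H4-N4 would change before C5-C9 along the path stays open: the calculation does not settle it.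

Let us end the walk on C5-C9 and C9-N6. At 100% of the stretch of the path in which the bonds change the electronic energy at B3LYP-D3(BJ)/def2-SVP in the gas phase is 34.5 kcal/mol above the minimum at the reactant end of the path, with C5-C9 at 1.73 Å (bond order 0.83), N1-H4 at 1.02 Å (0.85), C9-N6 at 2.79 Å (0.01), H4-N4 at 1.88 Å (0.07).

The point at 100% of that stretch is not the path's end: its energy stands 20.9 kcal/mol above the minimum at the product end of the path. The calculation gives a reaction energy in electronic energy between the minima at the two ends of the path at B3LYP-D3(BJ)/def2-SVP in the gas phase that comes to 13.6 kcal/mol.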